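Let us put the step on the board and take our time over it: `c12cc(ccc1[nH]cc2)-c1ccc([CH:4]=[O:11])cn1.C1[N:5]([C@H]([C:9]([OH:1])=O)CC1)/[CH:7]=[CH:2]\C>>c12c(cc(-c3ncc([C@H:4]([OH:11])[C@@H:2](C)/[CH:7]=[N+:5]4/[C@@H](CCC4)[C:9](=O)[O-:1])cc3)cc2)cc[nH]1`. The forecaster reasoned on sight that the nucleophilic carbon C2 would attack the aldehyde carbon C4, while the acid of the proline unit would pass H1 from O1 to O11.

The change drawn is an addition of a proline enamine to an aldehyde.

We read the drawing before anything else. In the reactants, C4 carries O11 as an aldehyde group, C2 and C7 share a double bond, N5 sits on C7, and H1 sits on O1 of the carboxylic acid. In the product, C4 and C2 are bonded, the former H1 sits on O11, N5 bears a positive charge and O1 a negative one. Two bonds form, C4-C2 and O11-H1, and H1-O1 breaks. C7-C2 becomes single, N5-C7 becomes a double bond, and O11-C4 becomes a single bond.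

Now we follow the forecaster's thinking on the height of the barrier. It expected the acid to activate the carbonyl. It reasoned that the pyridine ring would withdraw electrons and make C4 a good electrophile, which should lower the barrier somewhat. Against this, the forecaster argued that the gas phase would offer no stabilisation of the charge separation in a product with two formal charges. The forecaster judged that these opposing effects would set the barrier.

On the geometry, the forecaster argued that a bare alkoxide would be very unfavourable in the gas phase, so proton transfer would have to accompany the carbon-carbon bond formation. It reasoned that charge on O11 would pull H1 across as the two carbons approached. The forecaster expected H1 to lean toward O11 in the transition state. It expected C4-C2 to be clearly stretched relative to a single bond, and it thought the coupled proton transfer would shorten that contact slightly.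

Now we turn to the calculation.

The origin of structures and energies is OrbMol v2, a neural network potential.

The measure is gas-phase electronic energy, from the two partners' complex.

We come to the height, and the board gets a 15.6 kcal/mol barrier. The blind forecast of 11.0 kcal/mol for the barrier turned out 4.6 kcal/mol too low. Beside it we write a 4.1 kcal/mol reaction energy between the two end minima. Just one starting arrangement and conformer of the partners was followed.

Next we ask how far the bonds have changed, and the Wiberg bond orders were taken from GFN2-xTB. In the enamine part, the saddle point shows a C4-C2 bond order of 0.48 in the transition state, alongside a C7-C2 bond order of 1.31 and an N5-C7 bond order of 1.46. Around the two oxygens that exchange the proton, we note an O11-C4 bond order of 1.35 and an O1-C9 bond order of 1.27. For the proton itself, the board carries an H1-O1 bond order of 0.59 and an O11-H1 bond order of 0.25.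

Now the carbon-carbon contact. The computed saddle point has a C4-C2 distance of 1.91 Å at the transition state. The guess of 1.98 Å for C4-C2 came out 0.07 Å too long. The product side has a C4-C2 separation of 1.58 Å at the product end.

That leaves the proton. The two outer pictures frame it, with H1-O1 of length 0.98 Å at the path's start and O11-H1 measuring 0.99 Å at the product end of the path. Between them stands the saddle point. O11-H1 at the transition state, 1.38 Å, is longer than H1-O1, 1.08 Å. The blind forecast of 1.20 Å for O11-H1 at the saddle point was 0.18 Å too short. The potential was built to copy ωB97M-V/def2-TZVPD. The energy of the saddle point was lowered by three tenths of a kcal/mol, a correction fitted to DFT on like steps. Zero-point energy is not part of the electronic energies, and a hydrogen moves in this step.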